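`CC[C:3]#[N+:7][O-:9].CCOC(=O)[C:6]#[CH:5]`

You have two bonds to make here, C3-C6 and O9-C5, in the reaction as drawn: `CC[C:3]#[N+:7][O-:9].CCOC(=O)[C:6]#[CH:5]>>CCOC(=O)[c:6]1[c:3](CC)[n:7][o:9][cH:5]1`. As drawn, from left to right, this step is a 1,3-dipolar cycloaddition of a nitrile oxide to an alkyne. What stands on the left? One molecule is the nitrile oxide, with a chain of three atoms at its reacting end: C3 is triple-bonded to N7, and N7 is bonded to O9. N7 bears the positive formal charge and O9 the negative one. An ethyl group sits on C3. The other molecule is ethyl propiolate, whose triple bond joins C5 and C6. C5 is the terminal carbon and bears a hydrogen, while C6 bears the ethyl ester group through its carbonyl carbon. And what stands on the right? One neutral molecule, an isoxazole, built on a five-membered ring. C3-C6 ties the ethyl-bearing carbon to the ester-bearing carbon, and O9-C5 ties the oxygen to the carbon with the hydrogen. What is gone? The two triple bonds: C3-N7 and C6-C5 are each a ring bond on the right, and the formal charges on N7 and O9 have disappeared as well. The two levels differ in how the energy is computed, not in the structures: the geometries are those of B3LYP-D3(BJ)/def2-SVP; each reaction energy is taken between the separate, relaxed molecules of the two sides; the comparison is of electronic energies in the gas phase. At B3LYP-D3(BJ)/def2-SVP this step's reaction energy is -89.1 kcal/mol; at B3LYP-D3(BJ)/def2-TZVP it is -82.4 kcal/mol; that is a shift of +6.7 kcal/mol. For this class (373 counted steps), the same change of level shifts the reaction energy by +6.4 kcal/mol in the median, by +5.4 kcal/mol to +7.6 kcal/mol in eight of ten; this step is not among those counted; it lies inside that span. For a further step of this class, its reaction energy at B3LYP-D3(BJ)/def2-SVP plus 6.4 kcal/mol stands for the one at B3LYP-D3(BJ)/def2-TZVP, give or take 1.2 kcal/mol, as far as that span reaches from the median; that margin is on the change of level alone. Worked on this step, -89.1 kcal/mol plus 6.4 kcal/mol makes -82.7 kcal/mol; the calculation at B3LYP-D3(BJ)/def2-TZVP has -82.4 kcal/mol; the difference, 0.3 kcal/mol, is inside the margin; if the 6.4 kcal/mol is left out, the gap comes to 6.7 kcal/mol.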